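Let us put the step on the board: `C1CC([C:5]#[N+:7][S-:1])C1.CS[CH:2]=[CH2:6]>>CS[C@@H:2]1[C:5](C2CCC2)=[N:7][S:1][CH2:6]1`. Reading the labels, C5-C2 and S1-C6 are the two bonds that form. C2-C6 drops to a single bond, and C5-N7, drawn triple on the left, is drawn double on the right. No bond breaks as drawn. As drawn, from left to right, this step is a 1,3-dipolar cycloaddition of a nitrile sulfide to an alkene.

We mark the atoms. C5 carries the cyclobutyl group, C2 carries the methylthio group, and C6 is the methylene end of the alkene. The product is a five-membered ring with sulfur and nitrogen side by side, and the four-membered ring stays as it is.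

Two questions go up next. How high is the saddle point above the separated molecules, and how far does that number differ from one level to another? What does each level give for the reaction energy? The saddle point and the minima on both sides are optimised at B3LYP-D3(BJ)/def2-SVP, and every other level here is a single point on those geometries. What follows is electronic energy at B3LYP-D3(BJ)/def2-SVP in the gas phase wherever nothing else is named, with each barrier counted from the separated molecules.

We begin with the geometry's own level. For the saddle point, the calculation gives a 5.0 kcal/mol barrier in electronic energy above the separated molecules at B3LYP-D3(BJ)/def2-SVP in the gas phase. For the step from left to right we write a reaction energy in electronic energy between the separate, relaxed molecules of the two sides at B3LYP-D3(BJ)/def2-SVP in the gas phase that comes to -44.0 kcal/mol.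

The next basis set brings us to B3LYP-D3(BJ)/def2-TZVP. Its saddle point carries an 8.5 kcal/mol barrier in electronic energy above the separated molecules at B3LYP-D3(BJ)/def2-TZVP//B3LYP-D3(BJ)/def2-SVP in the gas phase. The two sides of the arrow now stand at a reaction energy in electronic energy between the separate, relaxed molecules of the two sides at B3LYP-D3(BJ)/def2-TZVP//B3LYP-D3(BJ)/def2-SVP in the gas phase that comes to -39.3 kcal/mol. Set against B3LYP-D3(BJ)/def2-SVP, B3LYP-D3(BJ)/def2-TZVP//B3LYP-D3(BJ)/def2-SVP raises the barrier, counted from the separated molecules, by 3.4 kcal/mol, both in electronic energy in the gas phase.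

A second functional enters with PBE0-D3(BJ)/def2-SVP. On the board goes a 4.2 kcal/mol barrier in electronic energy above the separated molecules at PBE0-D3(BJ)/def2-SVP//B3LYP-D3(BJ)/def2-SVP in the gas phase. Beside it we write a reaction energy in electronic energy between the separate, relaxed molecules of the two sides at PBE0-D3(BJ)/def2-SVP//B3LYP-D3(BJ)/def2-SVP in the gas phase that comes to -52.6 kcal/mol. Set against B3LYP-D3(BJ)/def2-SVP, PBE0-D3(BJ)/def2-SVP//B3LYP-D3(BJ)/def2-SVP moves the barrier, counted from the separated molecules, by 0.8 kcal/mol, which counts as about the same, both in electronic energy in the gas phase.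

We keep that functional and change the basis set, which gives PBE0-D3(BJ)/def2-TZVP. Here the saddle point carries a 7.3 kcal/mol barrier in electronic energy above the separated molecules at PBE0-D3(BJ)/def2-TZVP//B3LYP-D3(BJ)/def2-SVP in the gas phase. For the whole step we have a reaction energy in electronic energy between the separate, relaxed molecules of the two sides at PBE0-D3(BJ)/def2-TZVP//B3LYP-D3(BJ)/def2-SVP in the gas phase that comes to -49.5 kcal/mol. Set against B3LYP-D3(BJ)/def2-SVP, PBE0-D3(BJ)/def2-TZVP//B3LYP-D3(BJ)/def2-SVP raises the barrier, counted from the separated molecules, by 2.2 kcal/mol, both in electronic energy in the gas phase.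

Two names remain, and the first is M06-2X/def2-TZVP. We note a 12.2 kcal/mol barrier in electronic energy above the separated molecules at M06-2X/def2-TZVP//B3LYP-D3(BJ)/def2-SVP in the gas phase. Next to it stands a reaction energy in electronic energy between the separate, relaxed molecules of the two sides at M06-2X/def2-TZVP//B3LYP-D3(BJ)/def2-SVP in the gas phase that comes to -43.2 kcal/mol. Set against B3LYP-D3(BJ)/def2-SVP, M06-2X/def2-TZVP//B3LYP-D3(BJ)/def2-SVP raises the barrier, counted from the separated molecules, by 7.1 kcal/mol, both in electronic energy in the gas phase.

The final name on the board is ωB97X-D/def2-SVP, which has the basis set of the geometry's own level. Its saddle point carries a 9.4 kcal/mol barrier in electronic energy above the separated molecules at ωB97X-D/def2-SVP//B3LYP-D3(BJ)/def2-SVP in the gas phase. The step as a whole comes with a reaction energy in electronic energy between the separate, relaxed molecules of the two sides at ωB97X-D/def2-SVP//B3LYP-D3(BJ)/def2-SVP in the gas phase that comes to -49.5 kcal/mol. Set against B3LYP-D3(BJ)/def2-SVP, ωB97X-D/def2-SVP//B3LYP-D3(BJ)/def2-SVP raises the barrier, counted from the separated molecules, by 4.3 kcal/mol, both in electronic energy in the gas phase.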